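Start with what you can read off the drawings. Here is the chain of three atoms, `[N-:2]=[N+:5]=[O:8]`: N2 stands at one end, O8 at the other, and N5 sits between them, carrying the formal positive charge while N2 carries the formal negative one. Here is its partner, `CC(=O)c1ccc([C:9]#[CH:7])cc1`. Look at the two carbons of its triple bond. C9 bears the benzene ring, and that ring carries an acetyl group at the opposite position. C7 bears a single hydrogen. The chain has no substituent on either end; the alkyne has one on C9 and none on C7.

What can these two molecules do? Each end of the chain can bond to either carbon of the triple bond, and that gives you a fork with two branches. On one branch, drawn here as `[N-:2]=[N+:5]=[O:8].CC(=O)c1ccc([C:9]#[CH:7])cc1>>CC(=O)c1ccc(-[c:9]2[o:8][n:5][n:2][cH:7]2)cc1`, O8-C9 forms and N2-C7 forms. This is the substituted carbon at oxygen path, and its product is `CC(=O)c1ccc(-c2cnno2)cc1`. On the other branch, `[N-:2]=[N+:5]=[O:8].CC(=O)c1ccc([C:9]#[CH:7])cc1>>CC(=O)c1ccc(-[c:9]2[n:2][n:5][o:8][cH:7]2)cc1`, O8-C7 forms and N2-C9 forms. This is the substituted carbon at nitrogen path, and its product is `CC(=O)c1ccc(-[c:9]2[cH:7][o:8][n:5][n:2]2)cc1`. Compare the two products and you see a five-membered ring built from the same atoms. The acetyl-bearing benzene ring hangs on the carbon next to oxygen in one product and on the carbon next to nitrogen in the other. In both products, C9 and C7 stay bonded, and N5 stays bonded to N2 and to O8: the new ring keeps the whole chain and both alkyne carbons.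

What would you guess from the structures alone? The forecaster pictured N2 as the nucleophilic end of the chain and O8 as its electron-poor end, probably mistakenly, since in nitrous oxide the oxygen is the more electron-rich end and the end nitrogen the electrophilic one. It reasoned that the acetyl group would pull density through the triple bond and leave C7 electron-poor. Following its picture of the chain, it thought that the benzene ring would let C9 donate into the oxygen end, probably another mistake, since any donation from the ring would favour C7 as the donor carbon. The forecaster expected that the substituted carbon at oxygen path would have the lower barrier.

The setting, unless another is named: electronic energy, ωB97M-V/def2-TZVP//B3LYP-D3(BJ)/def2-SVP, the gas phase, with a barrier measured from the separated molecules. The blind forecast that the substituted carbon at oxygen path would have the lower barrier does not hold: the barrier in electronic energy above the separated molecules at ωB97M-V/def2-TZVP//B3LYP-D3(BJ)/def2-SVP in the gas phase on the substituted carbon at oxygen path, 29.1 kcal/mol, and that on the substituted carbon at nitrogen path, 29.9 kcal/mol, are about the same.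

What do the two transition states look like? On each path the reacting atoms form a ring of five atoms. Take the substituted carbon at oxygen path and put a ruler on its two forming bonds. The optimised structure has lengths of 2.22 Å for O8-C9 and 1.99 Å for N2-C7 at the transition state of the substituted carbon at oxygen path. Lengths are one ruler, and bond order is another. By bond order is meant the Wiberg bond order in the IAO basis, at B3LYP-D3(BJ)/def2-SVP. On that second ruler, O8-C9 stands at 21% of its change in bond order at the transition state of the substituted carbon at oxygen path, and N2-C7 stands at 32% of its change in bond order.

Now cross over to the other branch and repeat both measurements. There you meet lengths of 2.09 Å for O8-C7 and 2.08 Å for N2-C9 at the transition state of the substituted carbon at nitrogen path. O8-C7 stands at 25% of its change in bond order, and N2-C9 stands at 29% of its change in bond order. How do the two new bonds of this path compare with each other? N2-C9 and O8-C7 are about equally far along at the transition state of the substituted carbon at nitrogen path. And where on the road from the starting molecules to the product do these saddle points sit? The transition state is early in both paths.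

Back to the energies, then. How far apart do the two barriers stand? The barrier in electronic energy above the separated molecules at ωB97M-V/def2-TZVP//B3LYP-D3(BJ)/def2-SVP in the gas phase of the substituted carbon at nitrogen path and that of the substituted carbon at oxygen path lie 0.8 kcal/mol apart, which counts as about the same. What verdict can you draw from that gap? The substituted carbon at oxygen path and the substituted carbon at nitrogen path lie too close to name a winner.

What about the two products, set against the starting molecules? The reaction energy in electronic energy between the separate, relaxed molecules of the two sides at ωB97M-V/def2-TZVP//B3LYP-D3(BJ)/def2-SVP in the gas phase on the substituted carbon at oxygen path, -46.0 kcal/mol, and that on the substituted carbon at nitrogen path, -45.1 kcal/mol, are about the same.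

One last comparison takes the two paths at the geometry's own level. The barrier in electronic energy above the separated molecules at B3LYP-D3(BJ)/def2-SVP in the gas phase on the substituted carbon at oxygen path, 23.3 kcal/mol, is lower than that on the substituted carbon at nitrogen path, 24.6 kcal/mol.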